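Notes to self on `C[C:5]1=[C:3](O)[C:6](=O)[O:1]1`. What is drawn: a ring of four atoms, O1, C5, C3 and C6. C5 carries the methyl group and is double-bonded to C3. C3 carries the hydroxyl group and is singly bonded to C6. C6 carries a carbonyl oxygen outside the ring and is bonded to the ring oxygen O1, which is bonded to C5 as well. So the methyl and hydroxyl groups sit on the two ends of the ring double bond, and the carbonyl carbon lies between C3 and O1.

Two ways out of this ring start here. Path 1 is `C[C:5]1=[C:3](O)[C:6](=O)[O:1]1>>C[C:5]#[C:3]O.O=[C:6]=[O:1]`. Two bonds break in it, C6-C3 and C5-O1. C6-O1 rises to a double bond, and C3-C5 rises to a triple bond. C6 and O1 leave as carbon dioxide, and C5 and C3 stay joined as an alkyne with their methyl and hydroxyl groups. Path 2 is `C[C:5]1=[C:3](O)[C:6](=O)[O:1]1>>C[C:5](=[O:1])[C:3](O)=[C:6]=O`. Here C6-O1 breaks and nothing leaves. C6-C3 rises to a double bond, C3-C5 drops to a single bond, and C5-O1 rises to a double bond. O1 ends up as a ketone oxygen on C5, and C6 ends up as a ketene carbon on C3.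

The forecaster reasoned that path 1 would need two bonds stretched at once and a linear alkyne built inside a ring still partly intact. It reasoned that the products would be unrewarding. Path 2 should be helped by having only one bond to break. The forecaster thought that the conjugated ketene would be fairly stable and that the hydroxyl group on C3 would donate into it. The forecaster expected that path 2 would have the lower barrier, and it guessed a size for the gap between the two paths.

Unless something else is named, an energy here is an electronic energy at ωB97M-V/def2-TZVP on geometries from B3LYP-D3(BJ)/def2-SVP in the gas phase, and a barrier is counted from the minimum at the reactant end of the path. For the two barriers: the blind forecast that path 2 would have the lower barrier holds: the barrier in electronic energy above the minimum at the reactant end of the path at ωB97M-V/def2-TZVP//B3LYP-D3(BJ)/def2-SVP in the gas phase on path 1, 38.1 kcal/mol, is higher than that on path 2, 4.2 kcal/mol. The blind forecast of 12.0 kcal/mol for the gap by which path 2 would lie below the other, both barriers taken in electronic energy above the minimum at the reactant end of the path at ωB97M-V/def2-TZVP//B3LYP-D3(BJ)/def2-SVP in the gas phase, came out 21.9 kcal/mol too small.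

Now into the transition states, one path at a time. By bond order is meant the Wiberg bond order in the IAO basis, at B3LYP-D3(BJ)/def2-SVP. Path 1 has two breaking bonds to watch. Its saddle point shows C6-C3 at 1.62 Å and C5-O1 at 2.28 Å at the transition state of path 1. C6-C3 has made 27% of its change in bond order, and C5-O1 has made 80% of its change in bond order. Setting that pair side by side, at the transition state of path 1, C6-C3 is less advanced than C5-O1. Path 2 has one breaking bond to watch, C6-O1. The saddle point there has a C6-O1 distance of 1.70 Å at the transition state of path 2, and C6-O1 has made 41% of its change in bond order. As for where each saddle point sits along its own path, the transition state is central in both paths.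

Putting the two saddle points against each other, path 2 is favoured over path 1, of the paths computed, and the barrier in electronic energy above the minimum at the reactant end of the path at ωB97M-V/def2-TZVP//B3LYP-D3(BJ)/def2-SVP in the gas phase of path 2 lies 33.9 kcal/mol below that of path 1.

Then the product ends of the two paths. The reaction energy in electronic energy between the minima at the two ends of the path at ωB97M-V/def2-TZVP//B3LYP-D3(BJ)/def2-SVP in the gas phase on path 1, -7.8 kcal/mol, and that on path 2, -7.0 kcal/mol, are about the same.

One more pair of energies belongs in these notes, from the method that supplied the geometries. Path 1 has a barrier of 32.6 kcal/mol in electronic energy above the minimum at the reactant end of the path at B3LYP-D3(BJ)/def2-SVP in the gas phase on path 1. Path 2 has a barrier of 2.8 kcal/mol in electronic energy above the minimum at the reactant end of the path at B3LYP-D3(BJ)/def2-SVP in the gas phase on path 2.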